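Which bonds have to be made and broken in `C[C:4]#[N+:9][CH2-:8].CN(C)/[CH:2]=[CH:5]/C=O>>CN(C)[C@@H:2]1[CH2:8][N:9]=[C:4](C)[C@H:5]1C=O`? C4-C5 and C8-C2 have to be made, and no bond drawn on the left is missing on the right.

The step drawn here, read from left to right, is a 1,3-dipolar cycloaddition of a nitrile ylide to an alkene.

Which molecules stand on the two sides? The left side holds two. The nitrile ylide `[CH2-:8][N+:9]#[C:4]C` is drawn with a positive formal charge on N9 and a negative formal charge on its methylene end, C8. Its partner `CN(C)/[CH:2]=[CH:5]/C=O` is a neutral aldehyde with a carbon-carbon double bond between C5 and C2. The right side holds one neutral molecule, `CC1=NC[C@@H](N(C)C)[C@@H]1C=O`, a cyclic imine with a five-membered ring.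

What sits at the reacting atoms? C4 carries a methyl group. C2 carries a dimethylamino group and one hydrogen, and C5 carries a formyl group and one hydrogen.

What becomes of the multiple bonds? C5-C2 drops to a single bond. The carbon-nitrogen triple bond of the ylide is drawn as a double bond in the product, and the two formal charges are gone.

What does the product's drawing add? C2 and C5 are stereocentres there, each drawn with a defined configuration.

Energies, geometries and harmonic frequencies alike come from B3LYP-D3(BJ)/def2-SVP, gas phase; for both reaction energies the reactant side's energy is taken off the product side's: a difference between the separate, relaxed molecules of the two sides; throughout this class two molecules become one; free energies are for ideal gases at 298.15 K, each species at 1 atm. This step has an electronic reaction energy of -53.4 kcal/mol; in free energy it stands at -34.3 kcal/mol: a correction of +19.1 kcal/mol. The entropy term alone comes to +15.8 kcal/mol: the product is one molecule where two moved and turned freely, and that motion is now vibration; beside the entropy term stands +3.3 kcal/mol of zero-point energy and thermal enthalpy.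

For the 22,021 computed steps of whatever class in which two molecules become one, the largest with 28 non-hydrogen atoms, the corrections centre on a median of +18.1 kcal/mol, with four in five between +16.1 kcal/mol and +19.7 kcal/mol; without a class to go by, the estimate is the electronic reaction energy plus 18.1 kcal/mol, give or take 2.0 kcal/mol. That count is mostly of cycloadditions, though, and a whole class of any kind can lie outside its margin, often at about 15 kcal/mol. In this one class 262 steps are counted: median correction +19.4 kcal/mol, four fifths of them between +18.3 kcal/mol and +20.3 kcal/mol; the step told here stands inside that range. The reaction energy in free energy of a further step of this class is estimated by its electronic reaction energy plus 19.4 kcal/mol, the margin being 1.1 kcal/mol, that range's farthest reach from its median; what the margin covers is the correction's spread, not the error of a reaction energy.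

The coarser rule, worked on this step, gives -35.3 kcal/mol where the calculation has -34.3 kcal/mol: 1.0 kcal/mol apart, inside the coarser rule's margin of 2.0 kcal/mol. By the class's rule the estimate is -53.4 kcal/mol plus 19.4 kcal/mol, or -34.0 kcal/mol: a gap of 0.3 kcal/mol to the computed -34.3 kcal/mol, inside that rule's margin of 1.1 kcal/mol; here the class's rule comes nearer. On the same geometries the more reliable ωB97M-V/def2-TZVP gives this step an electronic reaction energy of -63.5 kcal/mol.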